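`N#C[C:7]#[N+:4][O-:9].CC[C:2]#[C:6]C(=O)OC`

Bonds to make, C7-C6 and O9-C2, and none to break outright, in `N#C[C:7]#[N+:4][O-:9].CC[C:2]#[C:6]C(=O)OC>>CC[c:2]1[o:9][n:4][c:7](C#N)[c:6]1C(=O)OC`. The step drawn here, read from left to right, is a 1,3-dipolar cycloaddition of a nitrile oxide to an alkyne.

On the left, `N#C[C:7]#[N+:4][O-:9]` is the nitrile oxide. Its reacting chain runs from C7 through N4 to O9: C7 is triple-bonded to N4, N4 carries the formal plus charge, and O9, single-bonded to N4, carries the formal minus charge. C7 also bears a cyano group, so this carbon has no hydrogen. The partner, `CC[C:2]#[C:6]C(=O)OC`, is the alkyne, with C6-C2 as its triple bond. C2 bears an ethyl group and C6 bears a methyl ester, attached through the carbonyl carbon. Neither alkyne carbon has a hydrogen either.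

On the right stands one neutral molecule, `CC[c:2]1[o:9][n:4][c:7](C#N)[c:6]1C(=O)OC`, an isoxazole with a five-membered ring. C7-C6 is a new bond, joining the nitrile oxide carbon to the ester-bearing alkyne carbon. O9-C2 closes the ring, joining the oxygen to the ethyl-bearing carbon. In a Kekulé drawing of the product, C7-N4 and C6-C2 are double bonds, each of them triple on the left. The formal charges on N4 and O9 are gone on the right.

The energies are electronic, in the gas phase; a reaction energy is the difference between the separate, relaxed molecules of the two sides; only the level of the energy changes: the geometries are those of B3LYP-D3(BJ)/def2-SVP. For this step the calculation gives a reaction energy of -85.6 kcal/mol at B3LYP-D3(BJ)/def2-SVP and of -93.1 kcal/mol at ωB97M-V/def2-TZVP: the reaction energy shifts by -7.5 kcal/mol. In this class, with 231 steps counted, the median shift is -3.5 kcal/mol, with eight of ten between -4.5 kcal/mol and -2.6 kcal/mol; this step is among those counted and lies under that span. For a further step of this class, the class's rule gives its reaction energy at ωB97M-V/def2-TZVP as the one at B3LYP-D3(BJ)/def2-SVP less 3.5 kcal/mol; the margin is 1.0 kcal/mol, that span's farthest reach from its median; the margin is on the shift between the two levels alone, not on how accurate either level is. For this step the rule yields -85.6 kcal/mol less 3.5 kcal/mol, that is -89.1 kcal/mol; at ωB97M-V/def2-TZVP the calculation gives -93.1 kcal/mol; the difference, 4.0 kcal/mol, is outside the margin.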